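As drawn, the diene `Cl[C:5]1=[CH:4]C[CH:1]=[CH:3]1` is a five-membered ring in which chlorine sits on C5, next to the terminus C4, while the other terminus C1 and its neighbour C3 carry only hydrogen. In the alkene partner `O=C[C:2](Br)=[CH2:8]`, C2 bears both bromine and the aldehyde group, and C8 is a plain methylene end. In the step, C4-C2 forms and C1-C8 forms. C4-C5, C3-C1 and C2-C8 each drop to a single bond, and C5-C3 rises to a double bond. The reacting atoms make a ring of six atoms at the transition state, which is endo and has the aldehyde carbonyl s-cis to the C2-C8 double bond, and the product is `O=C[C@]1(Br)C[C@@H]2C=C(Cl)[C@H]1C2`.

The forecaster reasoned that an alkene carrying two substituents on C2 would react readily with a rigid cyclic diene. It reasoned that the distortion needed to reach the saddle point should be small, and that the barrier should lie below that of an unsubstituted alkene. For the reaction energy the forecaster argued that trading two pi bonds for two sigma bonds should release much energy, and it thought that the quaternary centre at C2 and the lost conjugation of the aldehyde would take a part of that back.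

A convention is needed at this point: barriers are counted from the separated molecules; unless something else is named they are given in electronic energy, in the gas phase, at ωB97M-V/def2-TZVP//B3LYP-D3(BJ)/def2-SVP. For this saddle point the calculation gives a barrier in electronic energy above the separated molecules at ωB97M-V/def2-TZVP//B3LYP-D3(BJ)/def2-SVP in the gas phase that comes to 12.4 kcal/mol. The blind forecast of 12.0 kcal/mol for the barrier in electronic energy above the separated molecules at ωB97M-V/def2-TZVP//B3LYP-D3(BJ)/def2-SVP in the gas phase was 0.4 kcal/mol too low, which counts as a hit. Across the step it finds a -32.0 kcal/mol reaction energy in electronic energy between the separate, relaxed molecules of the two sides at ωB97M-V/def2-TZVP//B3LYP-D3(BJ)/def2-SVP in the gas phase. On the energy of the product side, the blind forecast of -34.0 kcal/mol for the reaction energy in electronic energy between the separate, relaxed molecules of the two sides at ωB97M-V/def2-TZVP//B3LYP-D3(BJ)/def2-SVP in the gas phase was 2.0 kcal/mol too low, which counts as a hit.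

The starting point of the count comes next. With the two partners already associated, the same saddle point corresponds to a barrier in electronic energy above the complex of the two partners at ωB97M-V/def2-TZVP//B3LYP-D3(BJ)/def2-SVP in the gas phase that comes to 17.6 kcal/mol. At the level of the geometries, counted from the complex of the two partners the barrier in electronic energy at B3LYP-D3(BJ)/def2-SVP in the gas phase is 7.7 kcal/mol higher than counted from the separated molecules. The depth of the complex is no sharp number here: in a double-zeta basis close partners borrow each other's basis functions, and that lowers both the complex and the transition state by a few kcal/mol against the separated molecules.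

The level of theory is the remaining variable, and with the saddle point and the minima on both sides kept as optimised at B3LYP-D3(BJ)/def2-SVP, the barrier in electronic energy above the separated molecules in the gas phase comes to 5.1 kcal/mol at B3LYP-D3(BJ)/def2-SVP, 9.7 kcal/mol at B3LYP-D3(BJ)/def2-TZVP, 3.0 kcal/mol at PBE0-D3(BJ)/def2-SVP and 12.4 kcal/mol at ωB97M-V/def2-TZVP. For the basis set, set against B3LYP-D3(BJ)/def2-SVP, B3LYP-D3(BJ)/def2-TZVP//B3LYP-D3(BJ)/def2-SVP raises the barrier, counted from the separated molecules, by 4.6 kcal/mol, both in electronic energy in the gas phase. For the functional, set against B3LYP-D3(BJ)/def2-SVP, PBE0-D3(BJ)/def2-SVP//B3LYP-D3(BJ)/def2-SVP lowers the barrier, counted from the separated molecules, by 2.1 kcal/mol, both in electronic energy in the gas phase.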